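`C[C:4]1(C)[CH:5]=[C:3](c2ccc(F)cc2)[CH:6]=[CH:2][S:7]1`

Reading the drawing: C4 carries two methyl groups and no hydrogen, and S7, bonded to it, carries no substituent at all. C5, C6 and C2 each hold one hydrogen, and C3 bears a para-fluorophenyl group, with the fluorine opposite the point of attachment. The step as drawn: `C[C:4]1(C)[CH:5]=[C:3](c2ccc(F)cc2)[CH:6]=[CH:2][S:7]1>>C[C:4](C)=[CH:5]/[C:3](c1ccc(F)cc1)=[CH:6]\[CH:2]=[S:7]`. The step drawn here, read from left to right, is a six-electron ring opening of a 2H-thiopyran, in which the bond from sulfur to the saturated ring carbon breaks, to an open-chain thiocarbonyl compound with a cis middle double bond.

On the left is a six-membered ring of five carbons and one sulfur, with two carbon-carbon double bonds. On the right is one open chain with three double bonds, two between carbons and one between carbon and sulfur, alternating with single bonds. The atoms are the same on both sides, with one molecule on each.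

S7-C4 breaks, and it is the one connection lost; no two atoms that were apart in the ring become bonded. C5-C3 drops to a single bond, and C6-C2 drops to a single bond. C4-C5 rises to a double bond, C3-C6 rises to a double bond, and S7-C2 rises to a double bond. At one end of the chain, C4 is an alkene carbon bearing the methyl groups, and at the other, S7 is a terminal sulfur with C2 as its sole partner. The aryl group stands on C3, at one end of the middle double bond.

For both reaction energies the reactant side's energy is taken off the product side's: a difference between the reactant and the product, each at its lowest located minimum; the level is B3LYP-D3(BJ)/def2-SVP in the gas phase, for geometries and harmonic frequencies too; in this class one molecule becomes another; each species counts as an ideal gas at 1 atm, 298.15 K. A correction of -2.6 kcal/mol leads from this step's reaction energy of 14.3 kcal/mol in electronic energy to 11.7 kcal/mol in free energy. Zero-point energy and thermal enthalpy give -0.2 kcal/mol of the correction, the entropy term -2.4 kcal/mol. Over all 14,077 computed steps in which one molecule becomes another, whatever their class, none larger than 26 non-hydrogen atoms, the correction has a median of 0.0 kcal/mol, and four in five lie between -1.7 kcal/mol and +2.8 kcal/mol; for any such step of a class not counted here the electronic reaction energy stands as the estimate; margin 2.8 kcal/mol. The 290 steps counted for this class have their median correction at -2.8 kcal/mol, and four in five of the corrections lie between -3.5 kcal/mol and -2.0 kcal/mol; this step lies inside that range. With the class known, take 2.8 kcal/mol off a further step's electronic reaction energy to get the one in free energy, with a margin of 0.8 kcal/mol, as far as that range reaches from the median; the margins told here describe the correction's spread, not the reaction energy's accuracy. On this step the coarser rule adds nothing: 14.3 kcal/mol against 11.7 kcal/mol computed, 2.6 kcal/mol apart, inside the coarser rule's margin of 2.8 kcal/mol. With the class's median instead, 14.3 kcal/mol less 2.8 kcal/mol makes 11.5 kcal/mol, 0.2 kcal/mol away from the computed 11.7 kcal/mol, inside the class's margin of 0.8 kcal/mol; of the two the class's rule lands nearer.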